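`Clc1cccc([C:6]#[N+:3][O-:8])c1.C[C:7]1=[CH:9]C1`

Picture the forecaster looking at two drawings, and ask yourself what it thought first. The forecaster reasoned that a linear three-atom unit with C6 and O8 as its ends would add across the double bond of a three-membered ring. It expected both new bonds to be made in a single act of addition, with nothing breaking outright.

Let me fix the names before we follow that thought. In this case partner A is `[O-:8][N+:3]#[C:6]c1cccc(Cl)c1`, which bears N3, C6 and O8, and partner B is `C[C:7]1=[CH:9]C1`, which bears C7 and C9. You can read the rest off the drawings. C6-C9 forms and O8-C7 forms, so a five-membered ring closes onto the three-membered one. C7 carries the methyl group, C9 carries a hydrogen, and C6 carries the chlorophenyl group.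

What did the forecaster make of the small ring? The forecaster argued that its double bond would be unusually high in energy and poorly overlapping. It reasoned that energy stored in that ring would be partly released as the double bond turned into a single one. The small ring should therefore react very readily, the forecaster thought, and that should push the barrier down. The forecaster concluded that only a small amount of bond making would be needed at the top of the climb, so it expected a transition state on the reactant side, with both new contacts still long. The chlorophenyl group, in the forecaster's view, would hardly change the barrier. And the two contacts against each other? The forecaster expected the carbon end of the three-atom unit to be closer to its target than the oxygen end, because it thought that the carbon end had the larger orbital coefficient and that the methyl group would keep the oxygen end back. Starting from the two partners already in contact, the free energy barrier should then be low for an addition of two molecules, the forecaster guessed.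

Now you turn to the optimised saddle point, where the reacting atoms form a ring of five atoms. It has a single imaginary frequency of 409i cm-1, and along the path the bonds change in one stage. How long is the carbon-carbon contact there? The geometry shows a C6-C9 distance of 2.28 Å at the transition state, to be set beside a C6-C9 distance of 1.49 Å at the product end of the path. The blind forecast of 2.20 Å for C6-C9 at the transition state came out 0.08 Å too short, which counts as a hit. And the contact at the oxygen end? Here you find an O8-C7 distance of 2.47 Å, against an O8-C7 distance of 1.42 Å at the product end of the path. On this second length, the blind forecast of 2.45 Å for O8-C7 at the transition state came out 0.02 Å too short, which counts as a hit.

Lengths are one way to look at a saddle point; bond orders are another. A word on terms: by bond order is meant the Wiberg bond order in the IAO basis, by charge the IAO charge, at B3LYP-D3(BJ)/def2-SVP. With that settled, the bond order of C6-C9 at the transition state, 0.23, is larger than that of O8-C7, 0.15. Counted as progress, C6-C9 stands at 22% of its change in bond order at the transition state, and O8-C7 stands at 16% of its change in bond order. The bonds already present in the partners show a bond order of 2.10 for C6-N3, a bond order of 1.66 for C9-C7 and a bond order of 1.43 for O8-N3. For the pair of new bonds, the two forming bonds have made 19% of their change in bond order on average. Where on the path does that put the saddle point? The blind forecast that the transition state would be early holds: the transition state is early.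

What remains is the height of the climb, and you need a convention for it: energies are given in free energy (low modes after Grimme, 1 atm) at ωB97M-V/def2-TZVP//B3LYP-D3(BJ)/def2-SVP in the gas phase, unless something else is named, and a barrier is counted from the complex of the two partners. What does each partner pay to reach its shape at the saddle point? Here the electronic distortion energy of partner A at B3LYP-D3(BJ)/def2-SVP in the gas phase, 13.2 kcal/mol, is larger than that of partner B, 4.4 kcal/mol. The full bookkeeping is that the 13.2 kcal/mol of electronic energy to distort partner A, the 4.4 kcal/mol of electronic energy to distort partner B and the electronic interaction energy of -12.1 kcal/mol between them add up to the barrier of 5.5 kcal/mol in electronic energy above the separated molecules at B3LYP-D3(BJ)/def2-SVP in the gas phase. At the far end of the path the computation arrives at a reaction energy in free energy (low modes after Grimme, 1 atm) between the minima at the two ends of the path at ωB97M-V/def2-TZVP//B3LYP-D3(BJ)/def2-SVP in the gas phase that comes to -64.9 kcal/mol. How high, then, is the free energy climb? The calculation gives a barrier of 15.4 kcal/mol in free energy (low modes after Grimme, 1 atm) above the complex of the two partners at ωB97M-V/def2-TZVP//B3LYP-D3(BJ)/def2-SVP in the gas phase. The blind forecast of 13.0 kcal/mol for the barrier in free energy (low modes after Grimme, 1 atm) above the complex of the two partners at ωB97M-V/def2-TZVP//B3LYP-D3(BJ)/def2-SVP in the gas phase came out 2.4 kcal/mol too low.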